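The groups at the reacting atoms can be read off the reaction as drawn, `[BH3-:5][NH3+:4].C[C:1](C)=[N:2]c1ccc(Br)cc1>>[BH2:5][NH2:4].C[CH:1](C)[NH:2]c1ccc(Br)cc1`. In the imine `C[C:1](C)=[N:2]c1ccc(Br)cc1`, C1 is the carbon of the double bond and bears two methyl groups, so it carries no hydrogen. Its partner in that double bond, N2, bears a phenyl ring, and this ring has a bromine atom para to N2. N2 carries no hydrogen either. The amine borane `[BH3-:5][NH3+:4]` is built from boron atom B5 and nitrogen atom N4, joined by one bond. B5 bears three hydrogens and a formal negative charge, and N4 bears three hydrogens and a formal positive charge. Of these six hydrogens, two take part: H5 is bonded to B5 and H4 is bonded to N4. As drawn, from left to right, this step is a transfer of two hydrogens from an amine borane to an imine.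

The hydrogen on nitrogen goes to nitrogen, and the hydrogen on boron goes to carbon. H4-N2 forms and H4-N4 breaks. H5-C1 forms and B5-H5 breaks. Two bonds thus form and two break, all within the one step, and C1-N2 drops to a single bond. In the product `C[CH:1](C)[NH:2]c1ccc(Br)cc1`, C1 bears the two methyl groups, the former H5 and N2, while N2 bears the brominated phenyl ring, the former H4 and C1. This product is a secondary amine, and the methyl groups, the ring and the bromine atom are attached as they were in the imine. In the other product, `[BH2:5][NH2:4]`, B5 bears two hydrogens and N4 bears two hydrogens, and the formal charges of the reactant are gone. The bond between B5 and N4 is drawn single on both sides of the reaction. The two reactants therefore exchange no heavy atom: the only atoms that pass from one partner to the other are H4 and H5.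

Energies are electronic, at B3LYP-D3(BJ)/def2-SVP in the gas phase, counted from the complex of the two partners; how far a bond has come means the share made of its change in Wiberg bond order between the path's two ends. 19.5 kcal/mol up to the saddle point, -20.7 kcal/mol from end to end of the path. The saddle point has H4-N2 at 1.30 Å (bond order 0.43), H5-C1 at 1.55 Å (bond order 0.31), H4-N4 at 1.28 Å (bond order 0.47) and B5-H5 at 1.34 Å (bond order 0.62). At the saddle point the four forming and breaking bonds have come 39% of their way on the mean; its class, 36 steps computed alike, has a median of 38%, with eight of ten from 36% to 41%: this step lies inside that span. Halved at the median of their reaction energies, -19.1 kcal/mol, these steps show a median of 38% at the saddle points of the more downhill half and of 38% in the other half: within a point of each other: in this class the two halves do not part; this step is of the more downhill half. The 87 classes computed alike, cut in three by their median reaction energies: in the most downhill third (-107.9 kcal/mol to -31.5 kcal/mol) the classes' saddle points lie at a median of 27%, in the middle third at 39%, in the third at the uphill end (-9.5 kcal/mol to +39.7 kcal/mol) at 51%; this step's class, at -19.1 kcal/mol, is of the middle third; for related steps textbooks know this direction, the more downhill the earlier the saddle point, as the Hammond postulate. Within 3 points of the median of this step's class: there lie eight of ten or more of its steps, and so much a next step of the class has to allow for.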